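Which bonds have to be made and broken here? You read them off the labels in `C[C:1]1=[CH:10][CH2:8][CH:4]=[C:6](Oc2ccccc2)[CH2:3]1>>C[c:1]1[cH:10][cH:8][cH:4][c:6](Oc2ccccc2)[cH:3]1.[H][H]`. As drawn, from left to right, this step is a loss of dihydrogen from a cyclohexa-1,4-diene to an arene. H8-H3 forms, while H8-C8 and C3-H3 break. Where do those two hydrogens start? On different carbons of one ring, C8 and C3, and you can see that these two atoms stand opposite each other across it. What is the reactant, then? A ring of six carbons with a methyl group on C1 and a phenoxy group on C6. C8 and C3 each carry two hydrogens as drawn; C8 has C10 and C4 as ring neighbours, and C3 has C1 and C6, the two carbons with substituents. The double bonds of the reactant are C10-C1 and C6-C4. C8-C10, C8-C4, C1-C3 and C3-C6 are drawn single there, and each gains double-bond character in the arene. What comes out? Two molecules: dihydrogen, built from H8 and H3, and the arene `C[c:1]1[cH:10][cH:8][cH:4][c:6](Oc2ccccc2)[cH:3]1`, whose ring has C3 between the methyl-bearing and the phenoxy-bearing carbons. As its zero a barrier has the reactant at its lowest located minimum; the geometries are those optimised in the gas phase, and a solvent model enters by single-point energies on them; every barrier here is an electronic energy at B3LYP-D3(BJ)/def2-SVP. This step's barrier stands at 48.0 kcal/mol in a conductor-like polarizable continuum model of acetonitrile and at 48.2 kcal/mol in the SMD (solvation model based on density) continuum model of acetonitrile; that makes a shift of +0.2 kcal/mol. In the class as counted, 117 steps, this change of model moves the barrier by +0.3 kcal/mol in the median; +0.2 kcal/mol to +0.3 kcal/mol covers eight of ten steps; this step is one of the counted; it lies at the lower edge of that span. Turning to a further step of this class, the class's rule gives that step's barrier in the SMD model of acetonitrile as the one in the conductor-like model of acetonitrile plus 0.3 kcal/mol; the margin that goes with the estimate is 0.1 kcal/mol, the span's greatest distance from the median; the margin tells how well the one model's barrier can stand in for the other's, nothing on either model's accuracy. For the step at hand, 48.0 kcal/mol plus 0.3 kcal/mol gives 48.3 kcal/mol; the barrier computed in the SMD model of acetonitrile is 48.2 kcal/mol; the two lie 0.1 kcal/mol apart, inside the margin; without the 0.3 kcal/mol of the rule the gap is 0.2 kcal/mol.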